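`c1cc([C:7]([O:8][CH2:3][CH:6]=[CH2:5])=[S:9])ccn1`

S9-C5 has to be made and O8-C3 has to be broken in `c1cc([C:7]([O:8][CH2:3][CH:6]=[CH2:5])=[S:9])ccn1>>c1cc([C:7](=[O:8])[S:9][CH2:5][CH:6]=[CH2:3])ccn1`. The step drawn here, read from left to right, is a [3,3] rearrangement of an O-allylic thiono compound to the S-allylic thiolo compound, drawn as one step.

What is the molecule on the left? It is an allyl ester of a thio acid. C7 carries a double bond to S9 and a single bond to O8. O8 links C7 to the allyl chain, which runs from C3 to C6 and ends at C5, with the double bond of the chain between C6 and C5.

What is the molecule on the right? It is an isomer of the molecule on the left, an allyl ester in which sulfur, in place of oxygen, links the chain to C7. The chain starts at C5 and ends at C3, and its double bond lies between C6 and C3.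

Which other bonds change between the two sides? C7-O8 rises to a double bond and S9-C7 drops to a single bond. C3-C6 rises to a double bond and C6-C5 drops to a single bond.

What sits at the reacting atoms? C3 and C5 each bear two hydrogens, and C6 bears one. C7 bears a pyridine ring, joined through the ring carbon opposite the nitrogen.

By reaction energy is meant the difference between the reactant and the product, each at its lowest located minimum; the comparison is of electronic energies in the gas phase; one set of geometries, optimised at B3LYP-D3(BJ)/def2-SVP, serves both levels. For this step the calculation gives a reaction energy of -10.5 kcal/mol at B3LYP-D3(BJ)/def2-SVP and of -12.0 kcal/mol at ωB97M-V/def2-TZVP: a shift of -1.5 kcal/mol. Over 344 counted steps of this class, the median shift is -1.3 kcal/mol, with eight of ten between -1.9 kcal/mol and -0.8 kcal/mol; among those counted, this step lies inside that span. On a further step of the class, take 1.3 kcal/mol off the value at B3LYP-D3(BJ)/def2-SVP, and the result estimates that step's reaction energy at ωB97M-V/def2-TZVP, with a margin of 0.6 kcal/mol, that span's farthest reach from its median; what the margin covers is the shift's spread among the counted steps, not the error of either level. On this step: -10.5 kcal/mol less 1.3 kcal/mol gives -11.8 kcal/mol, against -12.0 kcal/mol at ωB97M-V/def2-TZVP, a gap of 0.2 kcal/mol, inside the margin.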